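`COc1ccccc1[C:5]#[C:4][CH2:7][O:2][C:6](OC)=[CH2:8]`

Six atoms, C8, C6, O2, C7, C4 and C5, make up the ring in which the bonds change in `COc1ccccc1[C:5]#[C:4][CH2:7][O:2][C:6](OC)=[CH2:8]>>COc1ccccc1[C:5]([CH2:8][C:6](OC)=[O:2])=[C:4]=[CH2:7]`.

The step drawn here, read from left to right, is a propargyl Claisen-type [3,3]-sigmatropic rearrangement to an allene.

What changes inside that ring? C8-C5 forms, joining the methylene end C8 to C5, the alkyne carbon that bears the methoxyphenyl ring. O2-C7 breaks. C6-O2 rises to a double bond, and this carbonyl belongs to the ester group of the product. C8-C6 drops to a single bond. C7-C4 rises to a double bond. C4-C5, drawn as a triple bond in the reactant, is drawn as a double bond in the product, and C5, C4 and C7 form the allene.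

How high is the barrier to all this, and is it one number or several? A starting convention comes first: unless something else is named, an energy here is an electronic energy at ωB97M-V/def2-TZVP on geometries from B3LYP-D3(BJ)/def2-SVP in the gas phase and a barrier is counted from the reactant at its lowest located minimum. The step then has a barrier of 26.7 kcal/mol above the reactant at its lowest located minimum, in electronic energy at ωB97M-V/def2-TZVP//B3LYP-D3(BJ)/def2-SVP in the gas phase.

What becomes of that figure once the molecule has its vibrations? With the zero-point term, the calculation places the step at a barrier of 24.7 kcal/mol above the reactant at its lowest located minimum, in electronic energy with zero-point energy at ωB97M-V/def2-TZVP//B3LYP-D3(BJ)/def2-SVP in the gas phase. Beside it stands a comparison on the geometry's own level: at B3LYP-D3(BJ)/def2-SVP in the gas phase, electronic energy with zero-point energy in place of electronic energy lowers the barrier, counted from the reactant at its lowest located minimum, by 2.0 kcal/mol.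

And the enthalpy? The step shows a barrier of 24.6 kcal/mol above the reactant at its lowest located minimum, in enthalpy at ωB97M-V/def2-TZVP//B3LYP-D3(BJ)/def2-SVP in the gas phase. For the same comparison, at B3LYP-D3(BJ)/def2-SVP in the gas phase, enthalpy in place of electronic energy lowers the barrier, counted from the reactant at its lowest located minimum, by 2.1 kcal/mol.

Where does the free energy place it? The harmonic treatment yields a barrier of 26.2 kcal/mol above the reactant at its lowest located minimum, in free energy (harmonic, 1 atm) at ωB97M-V/def2-TZVP//B3LYP-D3(BJ)/def2-SVP in the gas phase. With the low modes handled separately, the step has a barrier of 25.3 kcal/mol above the reactant at its lowest located minimum, in free energy (low modes after Grimme, 1 atm) at ωB97M-V/def2-TZVP//B3LYP-D3(BJ)/def2-SVP in the gas phase. For the same comparison, at B3LYP-D3(BJ)/def2-SVP in the gas phase, free energy (low modes after Grimme, 1 atm) in place of electronic energy lowers the barrier, counted from the reactant at its lowest located minimum, by 1.4 kcal/mol.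

Does the standard state matter here? For a dissolved species, the standard state is the reference concentration at which its free energy is quoted. On that footing the harmonic treatment yields a barrier of 26.2 kcal/mol above the reactant at its lowest located minimum, in free energy (harmonic, 1 M) at ωB97M-V/def2-TZVP//B3LYP-D3(BJ)/def2-SVP in the gas phase. The low-mode treatment yields a barrier of 25.3 kcal/mol above the reactant at its lowest located minimum, in free energy (low modes after Grimme, 1 M) at ωB97M-V/def2-TZVP//B3LYP-D3(BJ)/def2-SVP in the gas phase.

What do other levels make of the same structures? In the calculation, level after level on the same structures (the saddle point and the minima on both sides, from B3LYP-D3(BJ)/def2-SVP), the barrier in electronic energy above the reactant at its lowest located minimum in the gas phase reads 21.4 kcal/mol at B3LYP-D3(BJ)/def2-SVP, 22.3 kcal/mol at B3LYP/6-31G(d), 28.8 kcal/mol at M06-2X/def2-TZVP, 23.1 kcal/mol at PBE0-D3(BJ)/def2-TZVP and 26.7 kcal/mol at ωB97M-V/def2-TZVP.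

How does each compare with the level that produced the geometries? Taken singly, set against B3LYP-D3(BJ)/def2-SVP, B3LYP/6-31G(d)//B3LYP-D3(BJ)/def2-SVP moves the barrier, counted from the reactant at its lowest located minimum, by 0.9 kcal/mol: the two values count as about the same; both barriers are in electronic energy in the gas phase. Next, set against B3LYP-D3(BJ)/def2-SVP, PBE0-D3(BJ)/def2-TZVP//B3LYP-D3(BJ)/def2-SVP raises the barrier, counted from the reactant at its lowest located minimum, by 1.7 kcal/mol; both barriers are in electronic energy in the gas phase. Then, set against B3LYP-D3(BJ)/def2-SVP, M06-2X/def2-TZVP//B3LYP-D3(BJ)/def2-SVP raises the barrier, counted from the reactant at its lowest located minimum, by 7.4 kcal/mol; both barriers are in electronic energy in the gas phase.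

Where does the step lead, once the allene stands?

The path has a reaction energy that comes to -39.3 kcal/mol between the minima at the two ends of the path, in electronic energy at B3LYP-D3(BJ)/def2-SVP in the gas phase.

The step has a reaction energy that comes to -39.7 kcal/mol between the minima at the two ends of the path, in electronic energy at ωB97M-V/def2-TZVP//B3LYP-D3(BJ)/def2-SVP in the gas phase.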